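Start with the bonds that have to be made and broken, and keep the labels of this reaction in front of you: `N#Cc1cccc([C@:1]2(C(F)(F)F)[CH2:3][C:9](=O)[O:5]2)c1>>N#Cc1cccc([C:1](C(F)(F)F)=[O:5])c1.O=[C:9]=[CH2:3]`. The step drawn here, read from left to right, is a [2+2] cycloreversion of a beta-lactone to a ketene and a carbonyl compound. What do you have on the left? A single molecule with a four-membered ring, and you can walk round that ring as C1, C3, C9, O5 and back to C1. What does each atom carry? Besides its two ring neighbours, C3 and O5, the carbon C1 bears a trifluoromethyl group and a benzene ring, and that benzene ring has a cyano group meta to the point of attachment. C1 is also the one stereocentre of the molecule. C3 is a methylene carbon with two hydrogens. C9 is the carbonyl carbon, with an oxygen outside the ring, and its single bond to the ring oxygen O5 completes the ester link.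

Which bonds go? Two break: C3-C1, the carbon-carbon bond of the ring, and O5-C9, the ring bond between oxygen and the carbonyl carbon. You will see that these two lie on opposite sides of the ring and share no atom. Does any new connection appear? None does, and the remaining two ring bonds stay: C3-C9 rises to a double bond, and C1-O5 rises to a double bond.

What stands on the right? Two molecules, `N#Cc1cccc([C:1](=[O:5])C(F)(F)F)c1` and `[CH2:3]=[C:9]=O`. One is a ketone, with O5 as the carbonyl oxygen on C1 and the stereocentre gone. The other is ketene, where C9 bears its carbonyl oxygen and a double bond to C3, the methylene end. Both barriers are electronic energies in the gas phase, counted from the reactant at its lowest located minimum, on geometries from B3LYP-D3(BJ)/def2-SVP. This step's barrier reads 53.2 kcal/mol at B3LYP-D3(BJ)/def2-SVP and 50.3 kcal/mol at B3LYP-D3(BJ)/def2-TZVP, a move by -2.9 kcal/mol. That move has a median of -2.8 kcal/mol in its class (164 steps computed alike) and runs from -3.6 kcal/mol to -2.3 kcal/mol in eight of ten: this step lies inside that span. In eight of ten or more of these steps the class's median, added to the barrier at B3LYP-D3(BJ)/def2-SVP, gave the barrier at B3LYP-D3(BJ)/def2-TZVP to within 0.8 kcal/mol: on a next step of the class computed alike allow for that much. On this step itself 53.2 kcal/mol with the median added gives 50.4 kcal/mol, 0.1 kcal/mol from the 50.3 kcal/mol at B3LYP-D3(BJ)/def2-TZVP: within that allowance; without the median added the miss is 2.9 kcal/mol; this step is itself among the 164 steps counted. With the geometries unchanged, a better level, ωB97M-V/def2-TZVP, gives this step a barrier of 57.6 kcal/mol.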